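Read the groups off the drawing first: `CC1(C)CCc2c(c(C(=O)C)c(c([CH:2]=[O:4])c2O1)O)O.[CH:8]1COCC[C:1]=1[N:6]1CCC[C@H]1C([OH:7])=O>>C1(C)(C)CCc2c(c(C(=O)C)c(c([C@H:2]([C@@H:8]3/[C:1](=[N+:6]4/CCC[C@H]4C(=O)[O-:7])CCOC3)[OH:4])c2O1)O)O`. On the left, C2 is the aldehyde carbon, double-bonded to O4. It sits on a benzene ring, between a ring carbon with a hydroxyl group and a ring carbon with an ether oxygen. In the pyranone proline enamine, C1 carries N6, the nitrogen of the proline ring, and is double-bonded to C8, which bears one hydrogen. The carbon next to N6 holds the carboxylic acid, whose O7 carries H7.

What changes between the two sides? Two bonds form, C2-C8 and O4-H7, and one breaks, H7-O7. In the product, C1-C8 and C2-O4 are single bonds, N6-C1 is a double bond with a positive nitrogen, and O7 belongs to a carboxylate. What happens here is an addition of a proline enamine to an aldehyde.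

How high is the barrier, then? And does that question have one answer? Fix the terms: gas-phase electronic energy is meant, counted from the isolated molecules, unless said otherwise. Both energies and geometries were taken from OrbMol v2, a neural network potential. The calculation gives a 7.9 kcal/mol barrier in electronic energy above the isolated molecules. The path was followed from one initial conformer.

Now go from electronic energy to free energy. Treating low modes after Grimme places each vibration's entropy between that of a harmonic oscillator and that of a free rotor, the softer the vibration the closer to the rotor, while zero-point energy and enthalpy stay harmonic. The saddle point now carries a 23.9 kcal/mol barrier in free energy (298 K, 1 atm, Grimme's treatment of low modes) above the separate molecules. Free energy in place of electronic energy raises the barrier measured from the isolated molecules by 16.0 kcal/mol.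

What happens if you move the zero? The same saddle point carries a 19.7 kcal/mol barrier in electronic energy above the two partners' complex. The electronic barrier is 11.8 kcal/mol higher from the complex of both partners than from the isolated molecules. In free energy you find a 20.1 kcal/mol barrier in free energy above the two partners' complex.

Where does the step lead? It has a reaction energy that comes to 5.6 kcal/mol in electronic energy between the path's two minima (counted from the reactants' complex, not from the isolated molecules). The potential approximates ωB97M-V with def2-TZVPD. The energy of the saddle point was lowered by three tenths of a kcal/mol, a correction fitted to DFT on like steps. The electronic energies contain no zero-point energy, and a hydrogen moves in this step. Not drawn is a hydrogen bond at all three points, from a hydroxyl hydrogen of the substrate to O4.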